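The groups at the reacting atoms can be read from the drawing: `[CH:8]#[N+:7][CH2-:4].C1CO[CH:3]=[CH:5]C1>>C1CO[C@@H:3]2[CH:8]=[N:7][CH2:4][C@@H:5]2C1`. The step drawn here, read from left to right, is a 1,3-dipolar cycloaddition of a nitrile ylide to an alkene. In the nitrile ylide `[CH:8]#[N+:7][CH2-:4]`, C8 carries one hydrogen and a triple bond to N7, which bears the formal positive charge; N7 links to C4, a methylene end with the formal negative charge. The alkene `[CH:5]1=[CH:3]OCCC1` is a six-membered ring with one oxygen atom. Its double bond joins C3, which bears that ring oxygen and one hydrogen, to C5, which bears a ring methylene group and one hydrogen. The bonds C8-C3 and C4-C5 form, and C3-C5 drops to a single bond. The product has a new five-membered ring of C3, C8, N7, C4 and C5, fused to the oxygen ring along C3-C5 and holding a carbon-nitrogen double bond. It carries no formal charge, and C3 and C5 are now stereocentres. Counted from the separated molecules: electronic energies, gas phase, geometries from B3LYP-D3(BJ)/def2-SVP throughout. Between M06-2X/def2-TZVP and ωB97M-V/def2-TZVP this step's barrier moves by -0.5 kcal/mol: from 14.0 kcal/mol to 13.5 kcal/mol. The median move among 250 steps of its class computed alike is -0.2 kcal/mol; eight of ten moves range from -0.5 kcal/mol to +0.1 kcal/mol: this step lies at the lower edge of that span. The class's median move, -0.2 kcal/mol, is slight, and the allowance is what counts; the barrier at ωB97M-V/def2-TZVP of a next step computed alike is estimated by its barrier at M06-2X/def2-TZVP with the class's median added, give or take 0.3 kcal/mol: the sum lay that near in eight of ten or more of the steps counted. Taken as it is, this step's barrier at M06-2X/def2-TZVP misses the one at ωB97M-V/def2-TZVP by 0.5 kcal/mol; the sum comes to 13.8 kcal/mol with the median, 0.3 kcal/mol away: within the allowance. The 250 steps counted do not include this step.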